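I start with what is drawn. The nitrone is `C/[N+:1]([O-:3])=[CH:8]/C1CC1`. N1 carries a methyl group and O3. C8 carries a cyclopropyl group and one hydrogen. The alkene is `N#C/[CH:2]=[CH:7]/C#N`. C2 and C7 each carry one cyano group and one hydrogen. The two cyano groups stand trans across the double bond.

Now I join the two molecules: `C/[N+:1]([O-:3])=[CH:8]/C1CC1.N#C/[CH:2]=[CH:7]/C#N>>C[N:1]1[O:3][C@H:7](C#N)[C@@H:2](C#N)[C@H:8]1C1CC1`. Two bonds form, C8-C2 and O3-C7. C8-N1 drops to a single bond, and so does C2-C7. I count the atoms of the new ring in the drawn product: one nitrogen, one oxygen, three carbons. That is a five-membered ring.

Where is the fork? Both paths make the same two bonds, so the bonds cannot name them. I compare the product drawings instead. Path 2 ends at `C[N:1]1[O:3][C@H:7](C#N)[C@@H:2](C#N)[C@H:8]1C1CC1`. Path 1 ends at `C[N:1]1[O:3][C@H:7](C#N)[C@@H:2](C#N)[C@@H:8]1C1CC1`. The two drawings differ at one stereocentre, C8. So I name each path by the configuration it gives at C8.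

What would one expect from the structures alone? The forecaster reasoned that path 1 would put the cyclopropyl group on the face opposite the cyano group on C2. It reasoned that path 2 would put both groups on the same face. The forecaster pictured them eclipsed across the forming C8-C2 bond in that approach. The forecaster thought that this arrangement should carry a torsional penalty. The forecaster expected that path 1 would have the lower barrier. It thought that the gap would stay narrow since both groups are small.

For the energies, the level is ωB97M-V/def2-TZVP//B3LYP-D3(BJ)/def2-SVP in the gas phase, the energies are given in electronic energy and a barrier is counted from the separated molecules, unless something else is named. On the order of the two barriers, the blind forecast that path 1 would have the lower barrier holds: the barrier in electronic energy above the separated molecules at ωB97M-V/def2-TZVP//B3LYP-D3(BJ)/def2-SVP in the gas phase on path 1, 3.9 kcal/mol, is lower than that on path 2, 6.4 kcal/mol. The blind forecast of 1.5 kcal/mol for the gap by which path 1 would lie below the other, both barriers taken in electronic energy above the separated molecules at ωB97M-V/def2-TZVP//B3LYP-D3(BJ)/def2-SVP in the gas phase, came out 1.0 kcal/mol too small, which counts as a hit.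

I now set the two paths side by side. Path 1 is favoured over path 2, of the paths computed. In the calculation, the barrier in electronic energy above the separated molecules at ωB97M-V/def2-TZVP//B3LYP-D3(BJ)/def2-SVP in the gas phase of path 2 lies 2.5 kcal/mol above that of path 1.

I go on to the products. The reaction energy in electronic energy between the separate, relaxed molecules of the two sides at ωB97M-V/def2-TZVP//B3LYP-D3(BJ)/def2-SVP in the gas phase on path 1, -30.1 kcal/mol, and that on path 2, -29.7 kcal/mol, are about the same.

Next come the transition states. I want to know where they sit and how far the new bonds have come there. By bond order is meant the Wiberg bond order in the IAO basis, at B3LYP-D3(BJ)/def2-SVP. The transition state is central in both paths. For the progress of the bonds, the two paths are about the same in the mean share of their change in bond order that the two forming bonds have made, the share of its change in bond order that C8-C2 has made, the share of its change in bond order that O3-C7 has made and the synchronicity, all at the transition state. I take path 2 by itself. O3-C7 and C8-C2 are about equally far along at the transition state of path 2.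

One question remains. How far do the barriers hang on the method? The barrier in electronic energy above the separated molecules at B3LYP-D3(BJ)/def2-SVP in the gas phase on path 2, 2.3 kcal/mol, is higher than that on path 1, 0.5 kcal/mol.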